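`c1(Br)c(Br)[nH]c(C(=O)N[C@@H]2Cc3s[c:2](nc3CC2)[NH:5][C:3](=[O:6])[C:8]([OH:7])=[O:4])c1`

A: The part that moves is the link C3-N5, which joins the nitrogen on the thiazole ring to the acyl carbon of an oxalic half-acid, in this molecule: `c1(Br)c(Br)[nH]c(C(=O)N[C@@H]2Cc3s[c:2](nc3CC2)[NH:5][C:3](=[O:6])[C:8]([OH:7])=[O:4])c1`

B: No bond forms or breaks: this is a turn about the bond from carbon to nitrogen of an N-aryl amide.

A: Which atoms take turns beside O6?

B: The side of O6 is held by C2 before the turn and by H5 after the turn.

A: Where do the geometries and energies come from?

B: Both geometries and energies rest on OrbMol v2, which is a neural network potential.

A: Tell the blind forecast.

B: The forecaster read the start as the ordinary amide, with the thiazole ring beside O6 and H5 pointing toward the C8 carbonyl, held flat by a contact from H5 to O4 and a favourable one from the ring sulfur to O6. After the turn, the ring was pushed against the acid group and both contacts were gone, so the forecaster placed the end uphill. That penalty was softened, the forecaster reasoned, as the hydrogen on O7 could reach the ring nitrogen or the acid group could twist out of the way. For the barrier, the forecaster looked to the lost donation from the N5 lone pair into C3. The electron-poor C8 made C3 a stronger acceptor and pushed the barrier up, the electron-poor thiazole competed for the same pair and pulled it down, and the lost internal contacts added a little. These effects were judged to balance roughly near the value of an ordinary anilide. At the saddle point, the forecaster pictured the lone pair standing perpendicular to the carbonyl system, with N5 somewhat pyramidal and C3-N5 stretched to near a single-bond length.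

A: Now the calculation, starting with the energies.

B: Barriers count from the starting minimum, as gas-phase electronic energy. The turn takes a climb of 21.5 kcal/mol to the saddle point. One initial conformer lies behind the barrier. For the barrier the guess was 15.0 kcal/mol, 6.5 kcal/mol too low. The end lies 6.9 kcal/mol above the start, and the path carries a return barrier of 14.6 kcal/mol. The forecast of 5.5 kcal/mol for end minus start proved 1.4 kcal/mol too low.

A: What happens at the axis?

B: Before the turn C3-N5 is 1.36 Å, at the saddle point 1.44 Å, after the turn 1.36 Å. The forecast of 1.43 Å for the axis at the saddle point proved 0.01 Å too short. The total of the bond angles around N5 moves from 360° through about 340° at the transition state to 358°. C3-O6 is 1.21 Å before the turn, 1.19 Å at the transition state and 1.21 Å after the turn.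

A: How far does H5 travel from O7?

B: H5···O7 moves from 2.2 Å before the turn to 3.9 Å at the transition state and to 4.2 Å after the turn.

A: Does anything beyond the axis move?

B: The group joined through C8-C3 turns as well. The tilt about C8-C3, counted from flat, reads about 75° in the transition state, against about 0° before the turn and about 75° after the turn. N5-C2 turns as well on the way. The dihedral angle O6-C3-N5-C2 passes from about 0° through -63° at the transition state to about -170°. The dihedral angle O6-C3-N5-H5 reads 64° at the saddle, against about 180° before the turn and about -5° after the turn. At the saddle point C2 and H5 straddle the carbonyl plane and lean toward O6.

A: Which level of theory stands behind these energies?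

B: The potential imitates ωB97M-V/def2-TZVPD.

A: Did the search cover every saddle point?

B: Just one of the two paths over the top was computed.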